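A: The forecaster could see the structures, the bonds that change, the level and the medium, and it could see no number of the calculation. The step as drawn is `O=[S@:2]1[CH2:9][C:3](c2c(F)c(F)c(F)c(F)c2F)=[CH:4][CH2:8][O:6]1>>O=[S:2]=[O:6].Fc1c(F)c(F)c([C:3](=[CH2:9])[CH:4]=[CH2:8])c(F)c1F`.

B: Read me the left side.

A: It is a ring of six atoms: S2, C9, C3, C4, C8 and O6. S2 carries the exocyclic oxygen and is bonded to C9 and to O6. C3 bears the pentafluorophenyl group and a double bond to C4.

B: And the right side?

A: Sulfur dioxide and a diene stand there. The bonds C9-S2 and C8-O6 break. C3-C4 drops to a single bond, while C9-C3, C4-C8 and O6-S2 rise to double bonds.

A: The step drawn here, read from left to right, is a retro-hetero-Diels-Alder loss of sulfur dioxide from a sultine to a diene.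

B: What did the forecaster make of the height of the barrier?

A: The forecaster reasoned that the gain of a stable conjugated diene and of sulfur dioxide would make the step exothermic. It expected the pentafluorophenyl group on C3 to lower the barrier relative to an unsubstituted sultine because that group should extend conjugation in the diene.

B: And the two breaking bonds?

A: The forecaster thought that the polar bond C8-O6 should weaken easily. It expected C8-O6 to be stretched well beyond its normal length. It reasoned that C9-S2 would appear longer in absolute terms because that bond would start longer.

B: What look did it give the transition state?

A: The forecaster argued that an exothermic step should have no late transition state. The forecaster concluded that the stretching needed for a pericyclic geometry would make it central.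

B: Now the calculation. What kind of saddle point comes out?

A: The optimised structure is endo, with the reacting atoms in a ring of six atoms, and it has a single imaginary frequency of 382i cm-1. C9-S2 makes up 24% of the stretching of the two breaking bonds in the imaginary mode, and C8-O6 makes up 76% of the stretching of the two breaking bonds in the imaginary mode.

B: Take the sulfur end as a length.

A: In the calculation the path runs from C9-S2 at 1.85 Å at the reactant end of the path to C9-S2 at 2.26 Å at the transition state. The forecast of 2.35 Å for C9-S2 came out 0.09 Å too long, which counts as a hit.

B: The oxygen end?

A: Here the optimised geometry has C8-O6 at 1.42 Å at the reactant end of the path and then C8-O6 at 1.97 Å at the transition state. The forecast of 2.15 Å for C8-O6 came out 0.18 Å too long.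

B: How high is the pass?

A: Unless something else is named, an energy here is an electronic energy with zero-point energy at ωB97M-V/def2-TZVP on geometries from B3LYP-D3(BJ)/def2-SVP in the gas phase, and a barrier is counted from the minimum at the reactant end of the path. Keeping the structures of the saddle point and of the minima on both sides as B3LYP-D3(BJ)/def2-SVP gave them, the barrier in electronic energy with zero-point energy above the minimum at the reactant end of the path in the gas phase is 19.1 kcal/mol at B3LYP-D3(BJ)/def2-SVP, 19.4 kcal/mol at B3LYP/6-31G(d), 14.7 kcal/mol at B3LYP-D3(BJ)/def2-TZVP, 25.3 kcal/mol at ωB97X-D/6-311+G(d,p) and 23.6 kcal/mol at ωB97M-V/def2-TZVP. The blind forecast of 23.0 kcal/mol for the barrier in electronic energy with zero-point energy above the minimum at the reactant end of the path at ωB97M-V/def2-TZVP//B3LYP-D3(BJ)/def2-SVP in the gas phase came out 0.6 kcal/mol too low, which counts as a hit.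

B: How far have the bonds come at the saddle point?

A: The charges are IAO charges and the bond orders are of Wiberg's kind, in the IAO basis, at B3LYP-D3(BJ)/def2-SVP. The bond order of C9-S2 at the transition state, 0.41, and that of C8-O6, 0.40, are about the same.

B: What of the carbon frame?

A: The frame carries C9-C3 with a bond order of 1.34 at the transition state, C4-C8 with a bond order of 1.44 and C3-C4 with a bond order of 1.39. The ring link from sulfur to oxygen shows O6-S2 with a bond order of 1.10.

B: And as progress along each breaking bond?

A: C9-S2 has made 53% of its change in bond order, and C8-O6 has made 59% of its change in bond order. The two breaking bonds have made 56% of their change in bond order on average. The blind forecast that the transition state would be central holds: the saddle point is central.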